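`COC(=O)[c:1]1c(=O)o[cH:4][cH:8][cH:7]1.Br[CH:2]=[CH2:6]`

Let us draw both partners and read the atoms one at a time. C1 carries the ester group and is bonded to the ring carbonyl carbon. C4 carries a hydrogen and is bonded to the ring oxygen. On the alkene, C2 carries the bromine and C6 is the methylene end. The reaction as drawn is `COC(=O)[c:1]1c(=O)o[cH:4][cH:8][cH:7]1.Br[CH:2]=[CH2:6]>>COC(=O)[C@@:1]12C(=O)O[C@@H:4]([CH:8]=[CH:7]1)[CH2:6][C@H:2]2Br`. As drawn, from left to right, this step is a Diels-Alder reaction of a 2-pyrone with an alkene. We can read the bookkeeping straight off the drawing. Two bonds form, C1-C2 and C4-C6. C7-C8 rises to a double bond, while C1-C7, C8-C4 and C2-C6 each drop to a single bond.

Now the forecaster's thinking, which saw only these structures. The forecaster reasoned that C1 would become a fully substituted centre and, mistakenly, that C4 was the more electron-rich terminus; the two carbonyl groups on C1 in fact make C4 the electron-poor end. On the forecaster's premises, C4-C6 should change before C1-C2. The forecaster expected a single stage with both new bonds partly formed at one transition state. It reasoned that the ring would have to give up its stabilisation and that the transition state should be central. The forecaster argued that a deactivated diene and an unactivated alkene should weigh on the barrier.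

Now we take the path from the reactant end, marker in hand. Before any heights go on the board, we need a convention: unless something else is named, an energy here is an electronic energy at B3LYP-D3(BJ)/def2-SVP in the gas phase and a barrier is counted from the complex of the two partners. And for the bonds, the bond orders are of Wiberg's kind, in the IAO basis and the charges are IAO charges. We put our eye on C1-C2 and C4-C6: 27% of the way along the stretch of the path in which the bonds change, the electronic energy at B3LYP-D3(BJ)/def2-SVP in the gas phase lies 18.2 kcal/mol above the complex of the two partners; C1-C2 measures 2.53 Å (bond order 0.13), C4-C6 measures 2.27 Å (0.21).

Where does the transition state lie? The transition state comes at 45% of the stretch of the path in which the bonds change. As to its place, the blind forecast that the transition state would be central does not hold: judged by how far the bond changes have come, the transition state is early.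

Do the two new bonds change together or one after the other? C4-C6 reaches half of its change at 46% of the stretch of the path in which the bonds change. Alongside it we write that C1-C2 reaches half of its change at 59% of that stretch. On the sequence, the blind forecast that C4-C6 would change before C1-C2 along the path has the numbers leaning in its favour: they put C4-C6 ahead, though not by enough on every measure for a firm call. The forecast that the path would run in one stage holds: the path has a single stage.

How high is the climb to that saddle? The calculation gives a barrier of 25.1 kcal/mol above the complex of the two partners, in electronic energy at ωB97M-V/def2-TZVP//B3LYP-D3(BJ)/def2-SVP in the gas phase. Beside it we write a barrier of 22.8 kcal/mol above the complex of the two partners, in electronic energy at B3LYP-D3(BJ)/def2-SVP in the gas phase. The blind forecast of 25.0 kcal/mol for the barrier in electronic energy above the complex of the two partners at B3LYP-D3(BJ)/def2-SVP in the gas phase lies 2.2 kcal/mol over the calculated value.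

Then we return to C1-C2 and C4-C6 on the board: 75% of the way along the stretch of the path in which the bonds change, the electronic energy at B3LYP-D3(BJ)/def2-SVP in the gas phase lies 6.5 kcal/mol above the complex of the two partners; C1-C2 measures 2.08 Å (bond order 0.66), C4-C6 measures 1.66 Å (0.89). At 75% of that stretch the path is not yet at its end: the energy there lies 25.8 kcal/mol above the minimum at the product end of the path. The step as a whole carries a reaction energy of -19.3 kcal/mol between the minima at the two ends of the path, in electronic energy at B3LYP-D3(BJ)/def2-SVP in the gas phase. This step's reaction energy is better taken from ωB97M-V/def2-TZVP, which on the same geometries gives -26.4 kcal/mol.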